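On seeing the structures, the forecaster thought of a formyl group moving from one ring atom to its neighbour. The reactant is `Cc1[o+][c-:9][n:4]([CH:2]=O)c1O`, a five-membered ring in which C9 is drawn with a negative formal charge, next to a ring oxygen drawn with a positive one. The formyl carbon C2 hangs on N4, and N4 is bonded to C9. In the product `Cc1o[c:9]([CH:2]=O)[n:4]c1O` the same formyl carbon hangs on C9. Read with labels, the step is `Cc1[o+][c-:9][n:4]([CH:2]=O)c1O>>Cc1o[c:9]([CH:2]=O)[n:4]c1O`. C9-C2 forms. C2-N4 breaks.

The forecaster reasoned that the lone pair on C9 would attack C2 while the link from C2 to nitrogen stretched. It pictured C2 bridging both ring atoms on the way. The forecaster judged that the product should be the more stable partner by a wide margin. It reasoned that the attacking carbon and the formyl carbon would already lie within reach of each other. The transition state was therefore expected to be early, with the old link only partly stretched and the new one expected to be still long. The forecaster assumed that acyl shifts onto such a carbon would ask for moderate activation, and it thought that the bridged arrangement would be the main cost.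

What has to be known to test this? The geometry of the saddle point comes ahead of any energy. There the reacting atoms form a ring of three atoms, and the vibrational analysis finds a single imaginary frequency of 380i cm-1. How long is the new contact? The optimised structure has C9-C2 measuring 1.82 Å at the transition state, to be set beside C9-C2 measuring 1.47 Å at the product end of the path. On this distance, the blind forecast of 1.95 Å for C9-C2 at the transition state came out 0.13 Å too long, which counts as a hit. And the old link? It starts with C2-N4 measuring 1.39 Å at the reactant end of the path, and the saddle point shows C2-N4 measuring 1.65 Å at the transition state. The forecast of 1.70 Å for C2-N4 came out 0.05 Å too long, which counts as a hit.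

Lengths alone do not say how far a bond has changed, so a second yardstick is needed. A word on terms: by bond order is meant the Wiberg bond order in the IAO basis, by charge the IAO charge, at B3LYP-D3(BJ)/def2-SVP. On that yardstick the saddle point carries a C9-C2 bond order of 0.49 at the transition state and a C2-N4 bond order of 0.61. Counted as progress, C9-C2 has covered 46% of the way to its product bond order, and C2-N4 has covered 46% of the way to its product bond order. Does either bond run on its own? In the calculation along the path C9-C2 and C2-N4 change together, and the path has a single stage. Which motion carries the molecule over the top? In the computed mode, of the stretching of the two forming and breaking bonds in the imaginary mode, C9-C2 makes up 55%.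

Where, then, does the saddle point lie between the two ends? The blind forecast that the transition state would be early does not hold: the transition state is central.

Do the charges move with the formyl group? C9 goes from a charge of -0.04 e on C9 at the reactant end of the path to a charge of 0.06 e on C9 at the transition state. N4 goes from a charge of -0.13 e on N4 at the reactant end of the path to a charge of -0.24 e on N4 at the transition state.

What remains is the energy, and that needs a convention: unless something else is named, an energy here is an electronic energy at ωB97M-V/def2-TZVP on geometries from B3LYP-D3(BJ)/def2-SVP in the gas phase, and a barrier is counted from the minimum at the reactant end of the path. Across the whole step the computation yields a -26.1 kcal/mol reaction energy in electronic energy between the minima at the two ends of the path at ωB97M-V/def2-TZVP//B3LYP-D3(BJ)/def2-SVP in the gas phase. How high is the crossing? The shift has a barrier in electronic energy above the minimum at the reactant end of the path at ωB97M-V/def2-TZVP//B3LYP-D3(BJ)/def2-SVP in the gas phase that comes to 35.9 kcal/mol. Against that height, the blind forecast of 22.0 kcal/mol for the barrier in electronic energy above the minimum at the reactant end of the path at ωB97M-V/def2-TZVP//B3LYP-D3(BJ)/def2-SVP in the gas phase came out 13.9 kcal/mol too low.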